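A: In `CC(C)C[C@@H]1CO[C@H](Oc2cc(F)c(S(=O)(=O)Nc3ncns3)cc2F)[C@@H](c2cc(Cl)cc(Cl)c2)[N@@+:7]1([CH2:5][CH:4]=[CH2:2])[O-:1]>>c1(NS(=O)(=O)c2cc(c(cc2F)O[C@@H]2[C@H]([N:7]([C@@H](CO2)CC(C)C)[O:1][CH2:2][CH:4]=[CH2:5])c2cc(cc(Cl)c2)Cl)F)sncn1`, what changes around the nitrogen, and how high does the barrier lie?

B: Let's begin with the groups on N7. In the reactant, N7 carries a formal positive charge. It is bonded to O1, which carries a formal negative charge, and to C5 of the allyl chain, and it sits in a ring between two carbons. One of those ring carbons holds an isobutyl group, and the other holds a dichlorophenyl group. The carbon next to the aryl-bearing one holds an aryloxy group with a fluorinated ring and a sulfonamide. C5 is a methylene joined to C4, and C4 has a double bond to the terminal methylene C2.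

Now compare the product. One bond forms and one breaks: C2-O1 forms and C5-N7 breaks. C4-C5 rises to a double bond, and C2-C4 falls to a single bond. N7 is neutral in the product, with O1 between it and the allyl chain.

The reaction is a [2,3]-sigmatropic shift of an N-allyl amine oxide.

Two questions come next: how long are the two reacting bonds at the transition state, and how far has each one changed there? The reactant has C5-N7 measuring 1.52 Å at the path's reactant end, and the product has C2-O1 measuring 1.43 Å at the end of the path. The optimised saddle point has 1.98 Å for C2-O1 and 2.02 Å for C5-N7 at the saddle.

For the second question, the bond orders are Wiberg's, from GFN2-xTB. The forming and breaking bonds show a C2-O1 bond order of 0.41 at the saddle and a C5-N7 bond order of 0.35. Within the allyl chain, the same structure has a C4-C5 bond order of 1.48 and a C2-C4 bond order of 1.45.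

That leaves the energy, so how high is the saddle point? Here barriers count from the path's first minimum, in gas-phase electronic energy, except where stated. The geometries and energies were obtained with the neural network potential OrbMol v2. The computation finds a barrier of 22.1 kcal/mol. One initial conformer lies behind the barrier.

And where does the product lie? For this step, the computed figure is a reaction energy of -12.4 kcal/mol from one end of the path to the other. The potential was trained to match ωB97M-V/def2-TZVPD. The energy of the saddle point was lowered by three tenths of a kcal/mol, to agree with DFT on similar steps.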